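`CC[C:8](C(=O)OC)=[N+:7]=[N-:5].C[C:3]#[CH:2]>>CC[C@@:8]1(C(=O)OC)[N:7]=[N:5][CH:2]=[C:3]1C`

`CC[C:8](C(=O)OC)=[N+:7]=[N-:5].CO[C:3]#[CH:2]>>CC[C@:8]1(C(=O)OC)[N:7]=[N:5][CH:2]=[C:3]1OC`

One class holds both reactions shown: taken from left to right as drawn, either one is a 1,3-dipolar cycloaddition of a diazo compound to an alkyne.

One change is all I see between the two drawings: C3 of the alkyne carries a methyl group in the methyl member and a methoxy group, bound through its oxygen, in the methoxy member. On the left-hand side of each reaction stand two separate molecules. One is the diazo compound, where C8 bears an ethyl group and an ester group and is joined to the chain of N7 and N5. The other is the alkyne, with C3 triple-bonded to C2 and a hydrogen on C2. On the right-hand side stands one molecule, a five-membered ring running C8, N7, N5, C2, C3. Two bonds form: C8-C3 and N5-C2. C8-N7 drops to a single bond. C3-C2 is drawn triple on the left and double on the right. No link between the labelled atoms is gone entirely, and the formal charges on N7 and N5 are absent from the ring. The changed group sits right on C3 on both sides, an atom whose bonds change: in the ring, C3 is the end of the new C8-C3 bond and of the C3-C2 double bond.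

Neither kind of energy has structures of its own: structures and harmonic frequencies are those of B3LYP-D3(BJ)/def2-SVP; the level B3LYP-D3(BJ)/def2-SVP and the gas phase are common to the four reaction energies; for both members the reaction energy is taken between the separate, relaxed molecules of the two sides, right-hand side less left-hand side; lower means further towards the negative; at 1.0 kcal/mol or less apart, two reaction energies are too close to call; the zero-point-corrected energy of a molecule is its electronic energy together with what its harmonic vibrations hold at absolute zero.

In electronic energy, -45.4 kcal/mol is computed as the reaction energy of the methyl member, -56.1 kcal/mol as that of the methoxy member; the difference comes to 10.7 kcal/mol, and the lower value belongs to the methoxy member.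

In the zero-point-corrected energy the reaction energy of the methyl member is -40.9 kcal/mol and that of the methoxy member -51.6 kcal/mol: the methoxy member is lower in reaction energy by 10.7 kcal/mol.

On paper, the methoxy member's reaction forwards and the methyl member's backwards add up to an exchange, whose energy is the methoxy member's reaction energy less the methyl member's.

As the kind of energy changes, the methyl member's reaction energy shifts by +4.5 kcal/mol, the methoxy member's by +4.5 kcal/mol; the difference is -10.7 kcal/mol both times: unchanged to the tenth.

For this class the count runs over 329 pairs, which draw on 315 reactions: a pair's difference changes by a median of 0.2 kcal/mol, against 4.7 kcal/mol for a reaction energy alone, both as sizes; in eight pairs out of ten the change is 0.5 kcal/mol or less; a lower member is named in electronic energy in 261 pairs; in the zero-point-corrected energy that member stays lower in 257, gives way in none, and the call is too close in 4; that count includes this pair.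

If the pair is a new one of this class, take the difference as it stands in electronic energy and use that value in the zero-point-corrected energy: eight pairs out of ten stay within 0.5 kcal/mol; in 257 of the 261 ranked pairs the lower member stays the same; for a single reaction energy the median shift is 4.7 kcal/mol, two times the difference's 0.2 kcal/mol or more; agreement between the two settings is counted; the accuracy of the harmonic treatment is a separate matter.

In this pair the difference is the same to the tenth at both settings, within the rule's 0.5 kcal/mol; the ranking is the same both times: the methoxy member lies lower in electronic energy and in the zero-point-corrected energy.

How often such an estimate holds was counted on some computed cases of the class; for further cases it may hold less often.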